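The step is drawn as `C[C:2]#[N+:8][CH2-:9].CC(C)[C:7]#[C:6]C>>CC(C)[C:7]1=[C:6](C)[CH2:9][N:8]=[C:2]1C`. As drawn, from left to right, this step is a 1,3-dipolar cycloaddition of a nitrile ylide to an alkyne. A methyl group sits on C2 of the ylide `[CH2-:9][N+:8]#[C:2]C`, and C2 is triply bonded to N8, which carries the formal positive charge. N8 is singly bonded to C9, a methylene end with the formal negative charge. The alkyne `C[C:6]#[C:7]C(C)C` is unsymmetrical: C7 bears an isopropyl group, attached through its branching carbon, and C6 bears a methyl group. Neither alkyne carbon carries a hydrogen. Two bonds form: C2-C7 joins the methyl-bearing carbon of the ylide to the isopropyl-bearing carbon of the alkyne, and C9-C6 joins the methylene end to the methyl-bearing carbon of the alkyne. The product `C[C:2]1=[N:8][CH2:9][C:6](C)=[C:7]1C(C)C` has a five-membered ring of C2, N8, C9, C6 and C7, and it bears no formal charges. In this ring, C7-C6 is a double bond, where the alkyne has a triple bond, and the carbon-nitrogen triple bond of the ylide appears as a double bond. The new bond C2-C7 stands between these two double bonds. One level serves throughout, B3LYP-D3(BJ)/def2-SVP, and the energies are electronic; no structure was relaxed in a solvent model: each such model acts on the gas-phase geometries as they are; a barrier is counted from the separated molecules. The barrier of this step is 8.6 kcal/mol in the gas phase, 9.6 kcal/mol in a conductor-like polarizable continuum model of toluene, a shift of +1.0 kcal/mol with the change of medium. With 305 steps of this class counted, this change of medium moves the barrier by +1.0 kcal/mol in the median; +0.6 kcal/mol to +1.4 kcal/mol covers eight of ten steps; this step is one of the counted; it lies within that span. Where a further step of this class comes in, its barrier in the gas phase plus 1.0 kcal/mol stands for the one in the conductor-like model of toluene, plus or minus 0.4 kcal/mol, the farthest that the span runs from its median; the margin tells how well the one medium's barrier can stand in for the other's, nothing on the continuum model's accuracy. Put to this step, the rule gives 8.6 kcal/mol plus 1.0 kcal/mol, or 9.6 kcal/mol: to the tenth the barrier computed in the conductor-like model of toluene; had nothing been added, 1.0 kcal/mol would lie between the two.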